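Start with what sits on the reacting atoms in the step as drawn: `CC[CH:7]=[N+:5]=[N-:9].COC(=O)C[C:8](C)=[CH2:1]>>CC[C@@H:7]1[N:5]=[N:9][C@:8](C)(CC(=O)OC)[CH2:1]1`. C7 carries an ethyl group and one hydrogen and is doubly bonded to N5, and N9 stands at the end of that nitrogen chain. On the alkene, C8 carries a methyl group and a methylene link to the methyl ester group, while C1 is a plain methylene end. The ester group stands one carbon away from C8 and takes part in none of the drawn bond changes.

What must change? Two bonds form, C7-C1 and N9-C8, and they close a five-membered ring of C7, N5, N9, C8 and C1 in the product. C7-N5 drops to a single bond, and so does C1-C8. As drawn, from left to right, this step is a 1,3-dipolar cycloaddition of a diazo compound to an alkene.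

A sceptic asks next where any energy for this step comes from. The saddle point, where the reacting atoms form a ring of five atoms, and the minima on both sides were optimised at B3LYP-D3(BJ)/def2-SVP, and the two remaining levels are single points on those geometries. How high is the barrier at the geometry's own level? What do the single points give? And how far does each of them stand from the geometry's own level?

Unless the sentence names something else, read every energy as electronic energy at B3LYP-D3(BJ)/def2-SVP in the gas phase and every barrier as measured from the separated molecules. The calculation locates the saddle point with a barrier of 8.7 kcal/mol above the separated molecules, in electronic energy at B3LYP-D3(BJ)/def2-SVP in the gas phase. On those geometries, the first single point gives a barrier of 17.3 kcal/mol above the separated molecules, in electronic energy at B3LYP/6-31G(d)//B3LYP-D3(BJ)/def2-SVP in the gas phase. The second single point gives a barrier of 10.5 kcal/mol above the separated molecules, in electronic energy at M06-2X/6-31G(d)//B3LYP-D3(BJ)/def2-SVP in the gas phase.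

And what separates the two ends of the path, the separate molecules and the product? The geometry's own level has a -38.3 kcal/mol reaction energy between the separate, relaxed molecules of the two sides, in electronic energy at B3LYP-D3(BJ)/def2-SVP in the gas phase. The first single point comes to a -32.8 kcal/mol reaction energy between the separate, relaxed molecules of the two sides, in electronic energy at B3LYP/6-31G(d)//B3LYP-D3(BJ)/def2-SVP in the gas phase. The second single point has a -47.1 kcal/mol reaction energy between the separate, relaxed molecules of the two sides, in electronic energy at M06-2X/6-31G(d)//B3LYP-D3(BJ)/def2-SVP in the gas phase.

How far, then, does each single point stand from the geometry's own barrier? Going from B3LYP-D3(BJ)/def2-SVP to B3LYP/6-31G(d)//B3LYP-D3(BJ)/def2-SVP, in electronic energy in the gas phase, raises the barrier, counted from the separated molecules, by 8.6 kcal/mol. For the second single point, going from B3LYP-D3(BJ)/def2-SVP to M06-2X/6-31G(d)//B3LYP-D3(BJ)/def2-SVP, in electronic energy in the gas phase, raises the barrier, counted from the separated molecules, by 1.8 kcal/mol.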